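`[H]/N=[C:2]1\[C-:6](O)[C@@H:8](N)[N@H+:5]1O`

Study note on one step, to reread later. Straight from the drawing, hydroxy groups sit on C6 and N5 and an amino group sits on C8: `[H]/N=[C:2]1\[C-:6](O)[C@@H:8](N)[N@H+:5]1O>>[H]/N=[C:2](\[C:6](O)=[CH:8]\N)[NH:5]O`. A class here gathers steps in which the same bonds change; in this step a carbon-nitrogen bond breaks and a carbon-carbon single bond becomes a double bond; its fellow members are steps that start from one molecule, from a public data set, recomputed here. The sorting looks at the changing bonds and at which of them share an atom, at nothing beyond in the molecule; the members hold up to 10 non-hydrogen atoms. The reactant is a four-membered ring of three carbons and one nitrogen, with an exocyclic imine on one of the carbons. C6 is drawn with a formal negative charge and N5 with a formal positive charge, and N5 and C8 carry one hydrogen apiece. C2, the imine carbon, and C8 are the two atoms that link C6 to N5 around the ring, so C6 and N5 share no bond. N5-C8 breaks, which opens the ring and gives the open chain `[H]/N=[C:2]([NH:5]O)\[C:6](O)=[CH:8]\N`. C6-C8 rises to a double bond, and that new double bond has a hydroxy group at its C6 end and an amino group and a hydrogen at its C8 end. N5 is now a neutral nitrogen, bound to C2 and holding its hydroxy group and one hydrogen, and C6 is neutral as well, so the drawn product has no formal charges. Measured from the minimum at the reactant end of the path, the two barriers share one level, B3LYP-D3(BJ)/def2-SVP in the gas phase, which also gave geometries and harmonic frequencies; in this class one molecule passes through the saddle point. No vibration is ever at rest; what all of them keep at absolute zero is the zero-point energy, and its change enters the barrier. In electronic energy the barrier is 2.5 kcal/mol, with zero-point energy 1.9 kcal/mol: this step's correction comes to -0.6 kcal/mol. -1.1 kcal/mol is the median correction over 74 of the class's steps, and -1.4 kcal/mol to -0.7 kcal/mol holds four in five of them; the step told here lies over that range. Taking 1.1 kcal/mol off the electronic barrier of each of these steps gave the one with zero-point energy to within 0.4 kcal/mol in at least four cases in five: the margin to keep. Tried on this step: 2.5 kcal/mol with 1.1 kcal/mol taken off comes to 1.4 kcal/mol; the calculation gives 1.9 kcal/mol: 0.5 kcal/mol off, outside the margin.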